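Let us begin with what the forecaster has in front of it and what it lacks. It has the drawn reaction, `c1cc(ccc1C)-[n+]1c(C[N:4]2CCCCC2)c([O-])on1.C[CH2:7][Br:2]>>c1cc(-[n+]2noc([O-])c2C[N+:4]2(CCCCC2)[CH2:7]C)ccc1C.[Br-:2]`, along with the bonds that change, the level and the medium, and it has no number of the calculation.

We read the left side first. The substrate carries a saturated six-membered ring of five carbons and one nitrogen. That nitrogen is N4, with three bonds to carbon and no formal charge. A methylene link ties this ring to a second ring of five atoms, which bears a formal positive charge on nitrogen, an exocyclic oxygen with a formal negative charge, and a methylphenyl group. In the bromoethane, C7 is the methylene carbon, bonded to Br2. N4-C7 forms and C7-Br2 breaks. On the right, N4 has four bonds to carbon and a formal positive charge, and Br2 is a bromide ion.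

The step is an SN2 attack on an alkyl halide by a tertiary amine.

The forecaster reasoned that the step separates charge, with nothing around to shelter the ions. It judged N4 a fairly strong nucleophile. The forecaster thought the ring and the arm on N4 would hinder the attack, and it expected the methyl group on C7 to add resistance. The charged ring should also pull slightly on the lone pair of N4. The forecaster expected the large, dipolar substrate to ease matters, with the positive side of its ring near the departing bromine. Attraction between the partners should help as well. It then guessed one figure for the barrier. It expected the carbon-bromine bond to be strongly stretched at the saddle point, since nothing should shelter the growing bromide. It expected the forming N4-C7 bond to be somewhat longer than the final bond, since the hindered amine and the substrate's pull on the bromide should allow an earlier approach of N4.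

Now we turn to the calculation.

The source of the energies and geometries is a neural network potential named OrbMol v2. The scale is gas-phase electronic energy, from the isolated molecules, save where noted.

The climb for this step comes out as a barrier of 21.9 kcal/mol. The blind forecast of 18.0 kcal/mol for the barrier turned out 3.9 kcal/mol too low. One starting conformer stands behind the barrier.

Next we look at the two bonds in the saddle point. GFN2-xTB supplied charges and Wiberg bond orders. The structure shows an N4-C7 bond order of 0.31 at the saddle point beside a C7-Br2 bond order of 0.55.

Now the lengths, with C7-Br2 on the board. The bromoethane shows C7-Br2 of length 1.96 Å at the reactant end. The saddle point has a C7-Br2 separation of 2.53 Å in the transition structure. The forecast of 2.55 Å for C7-Br2 was 0.02 Å too long.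

Then N4-C7. The product shows an N4-C7 length of 1.52 Å at the path's end. The saddle point has an N4-C7 length of 2.08 Å at the saddle point. The guess of 2.10 Å for N4-C7 lay 0.02 Å too long. The potential approximates ωB97M-V in def2-TZVPD.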